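`c1coc([C:1]2=[CH:3][CH2:4][N:7]=[N:8][CH2:9]2)n1>>c1coc([C:1]([CH:3]=[CH2:4])=[CH2:9])n1.[N:8]#[N:7]`

`[CH:3]1=[CH:1][CH2:9][N:8]=[N:7][CH2:4]1>>[CH:3]([CH:1]=[CH2:9])=[CH2:4].[N:8]#[N:7]`

Read from left to right, both reactions drawn here are of one class: each is a retro-Diels-Alder loss of dinitrogen from a 3,6-dihydropyridazine to a diene.

Both the oxazol-2-yl member and the hydrogen member start from a six-membered ring of four carbons and two nitrogens, with the atoms in the sequence C1, C3, C4, N7, N8, C9. In this ring C1-C3 is the carbon-carbon double bond and N7-N8 the nitrogen-nitrogen double bond, while C4 and C9 are methylene carbons, each bonded to one nitrogen. The same two bonds break in both reactions, C9-N8 and C4-N7, and no new bond forms between separate atoms. In the same step C1-C3 drops to a single bond, C1-C9 and C3-C4 each rise to a double bond, and N7-N8 becomes the triple bond of dinitrogen. The one changed group stands on C1. In the oxazol-2-yl member, C1 carries a five-membered ring of three carbons, one oxygen and one nitrogen, joined through the carbon between oxygen and nitrogen; in the hydrogen member, C1 carries a hydrogen. C1 keeps all its neighbours; it stands next to C9, which loses its bond to N8, and two bonds from C4, which loses its bond to N7. Each reaction gives dinitrogen from N7 and N8 and a diene with the carbon chain C9, C1, C3, C4: butadiene in the hydrogen member, and butadiene with the oxazol-2-yl group on C1 in the oxazol-2-yl member.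

The geometries come from B3LYP-D3(BJ)/def2-SVP for both kinds of energy, the harmonic frequencies from the same level; a barrier means, for both members, the height above the reactant at its lowest located minimum; every barrier below is computed at B3LYP-D3(BJ)/def2-SVP in the gas phase; at 1.0 kcal/mol or less a gap counts as too close to call; for the free energies every molecule counts as an ideal gas at 1 atm and 298.15 K.

The oxazol-2-yl member's barrier stands at 10.4 kcal/mol and the hydrogen member's at 9.3 kcal/mol in electronic energy: the hydrogen member has the lower barrier, by 1.1 kcal/mol.

For the oxazol-2-yl member the barrier in free energy is 8.6 kcal/mol, for the hydrogen member it is 7.6 kcal/mol; the gap, 1.0 kcal/mol, is too close to call.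

From electronic energy to free energy the oxazol-2-yl member's barrier moves by -1.8 kcal/mol and the hydrogen member's by -1.7 kcal/mol; the gap between the two, counted as the hydrogen member's barrier less the oxazol-2-yl member's, changes from -1.1 kcal/mol to -1.0 kcal/mol, by 0.1 kcal/mol.

With 315 pairs of 253 reactions of this class counted, a gap moves by 0.4 kcal/mol in the median where a barrier moves by 1.8 kcal/mol (sizes alone), and by 0.7 kcal/mol or less in eight pairs of ten; taken over the 144 pairs whose gap is called in electronic energy: the same order in free energy in 120, the other order in none, too close to call in 24; this pair is one of those counted.

When a further pair of the class is taken up, the gap in electronic energy carries over to free energy as it is, within 0.7 kcal/mol in eight cases of ten; a barrier by itself moves by 1.8 kcal/mol in the median, at least twice as far as a gap (0.4 kcal/mol); none of these numbers says how accurate the harmonic treatment is.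

With 0.1 kcal/mol, the move of this pair's gap lies within the allowance of 0.7 kcal/mol; the pair's order, called in electronic energy, comes too close to call in free energy.

How often such an estimate holds was counted on some computed cases of the class; for further cases it may hold less often.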